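`N#CC[C:3](CC#N)=[S+:4][O-:7].FC(F)(F)C[C:6]#[CH:8]`

The bonds to make are C3-C6 and O7-C8, and we read them off the step as we draw it on the board: `N#CC[C:3](CC#N)=[S+:4][O-:7].FC(F)(F)C[C:6]#[CH:8]>>N#CC[C:3]1(CC#N)[S:4][O:7][CH:8]=[C:6]1CC(F)(F)F`. No atom is lost on the way. What gets broken is part of a multiple bond: C3-S4, double on the left, drops to a single bond, and C6-C8, triple on the left, stands as a double bond on the right.

The step drawn here, read from left to right, is a 1,3-dipolar cycloaddition of a sulfine (a thiocarbonyl oxide) to an alkyne.

Let us walk round the two partners. In `N#CC[C:3](CC#N)=[S+:4][O-:7]` C3 carries two identical arms, each a methylene group ending in a cyano group, and C3 is doubly bonded to S4. S4 bears a formal positive charge, and O7, the terminal atom of the chain, bears a formal negative charge. The two ends of that chain, C3 and O7, are the atoms that take on new neighbours. In `[CH:8]#[C:6]CC(F)(F)F` the triple bond runs between C6 and C8. C8 is the terminal carbon and carries a hydrogen; C6 carries a methylene group, and that methylene holds the trifluoromethyl group. The drawing tells us which end goes to which: C3 meets C6, and O7 meets C8.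

On the right of the arrow stands `N#CC[C:3]1(CC#N)[S:4][O:7][CH:8]=[C:6]1CC(F)(F)F`, and there we count a ring of five atoms: C3, S4, O7, C8 and C6. C3 is now a ring carbon that holds both cyano-bearing arms and is bonded to S4 and C6. The methylene with its trifluoromethyl group stays on C6, and the formal charges on S4 and O7 are gone.

We want a height and a place on the path, and we begin by fixing our terms. The bond orders are of Wiberg's kind, in the IAO basis. What follows is electronic energy at B3LYP-D3(BJ)/def2-SVP in the gas phase wherever nothing else is named, with each barrier counted from the complex of the two partners.

We keep our eyes on the pairs C3 with C6 and O7 with C8: at 1% of the stretch of the path in which the bonds change the electronic energy at B3LYP-D3(BJ)/def2-SVP in the gas phase is 12.8 kcal/mol above the complex of the two partners, with C3-C6 at 2.71 Å (bond order 0.05), O7-C8 at 2.49 Å (0.07).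

Where does the transition state lie on this path? The transition state comes at 36% of the stretch of the path in which the bonds change, and judged by how far the bond changes have come, the transition state is early.

How high does it stand? The calculation gives a barrier in electronic energy above the complex of the two partners at B3LYP-D3(BJ)/def2-SVP in the gas phase that comes to 21.4 kcal/mol, and right beside it stands a barrier in electronic energy above the complex of the two partners at ωB97M-V/def2-TZVP//B3LYP-D3(BJ)/def2-SVP in the gas phase that comes to 29.2 kcal/mol.

Along the path the bonds change in one stage.

We go back to the same two pairs, C3 with C6 and O7 with C8, on the other side of the saddle point: at 74% of the stretch of the path in which the bonds change the electronic energy at B3LYP-D3(BJ)/def2-SVP in the gas phase is 11.4 kcal/mol below the complex of the two partners, with C3-C6 at 1.91 Å (bond order 0.82), O7-C8 at 1.59 Å (0.89).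

At 74% of that stretch the path is not yet at its end: the energy there lies 45.8 kcal/mol above the minimum at the product end of the path. The step as a whole carries a -57.2 kcal/mol reaction energy in electronic energy between the minima at the two ends of the path at B3LYP-D3(BJ)/def2-SVP in the gas phase. Oxidised sulfur needs a larger basis than def2-SVP. This step's reaction energy is better taken from ωB97M-V/def2-TZVP, which on the same geometries gives -47.3 kcal/mol.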